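I start with the drawing: `CO[Si](OC)(OC)[C@@H:2]([O:5][CH:1]=[CH2:4])[CH:6]=[CH2:9]>>CO[Si](OC)(OC)/[CH:2]=[CH:6]\[CH2:9][CH2:4][CH:1]=[O:5]`. C2 carries the trimethoxysilyl group. C2 also carries O5 and C6. O5 is joined to C1, and C1 is double-bonded to C4. C6 is double-bonded to C9. The double bond in the product is drawn Z.

The step drawn here, read from left to right, is a Claisen-type [3,3]-sigmatropic rearrangement of an allyl vinyl or allyl aryl ether, sulfide or amine.

Now I commit to the bonds. C4-C9 forms. O5-C2 breaks. C1-O5 rises to a double bond. C4-C1 drops to a single bond. C2-C6 rises to a double bond. C6-C9 drops to a single bond.

What would one expect from this? The forecaster reasoned that silicon on C2 should help the carbon-oxygen bond break by stabilizing positive character there, a mistaken premise, since silicon's well-known stabilization of positive charge applies to a β carbon, not to the carbon bearing the silicon. It thought the Z product would need the silyl group pseudo-axial, at a cost that would cancel part of the supposed help. The forecaster concluded that the barrier should stay near that of an unsubstituted allyl vinyl ether. For the energy of the step, the forecaster reasoned that trading a carbon-oxygen single bond and a carbon-carbon double bond for a carbon-carbon single bond and a carbon-oxygen double bond should release energy. It thought the move of silicon onto an alkene carbon and the Z geometry would give some of that back. It concluded that the step should still run downhill.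

I turn to the calculation. It has C1, C4, C9, C6, C2 and O5 as a ring of six atoms, in a chair at the saddle point. I fix my terms here: unless the sentence names something else, read every energy as electronic energy at ωB97M-V/def2-TZVP on geometries from B3LYP-D3(BJ)/def2-SVP in the gas phase and every barrier as measured from the reactant at its lowest located minimum.

How high is the climb? I take the bare electronic energy first, and the calculation has a 30.3 kcal/mol barrier in electronic energy above the reactant at its lowest located minimum at ωB97M-V/def2-TZVP//B3LYP-D3(BJ)/def2-SVP in the gas phase. On this barrier, the blind forecast of 29.0 kcal/mol for the barrier in electronic energy above the reactant at its lowest located minimum at ωB97M-V/def2-TZVP//B3LYP-D3(BJ)/def2-SVP in the gas phase proved 1.3 kcal/mol too low, which counts as a hit.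

Now I go through the kinds of energy, one at a time. With zero-point energy I get a 29.8 kcal/mol barrier in electronic energy with zero-point energy above the reactant at its lowest located minimum at ωB97M-V/def2-TZVP//B3LYP-D3(BJ)/def2-SVP in the gas phase. Enthalpy comes next, with a 29.1 kcal/mol barrier in enthalpy above the reactant at its lowest located minimum at ωB97M-V/def2-TZVP//B3LYP-D3(BJ)/def2-SVP in the gas phase.

The free energy of activation is the free-energy gap between the saddle point and the reactant, the quantity that enters the rate of the step. Here I have a 31.5 kcal/mol barrier in free energy (harmonic, 1 atm) above the reactant at its lowest located minimum at ωB97M-V/def2-TZVP//B3LYP-D3(BJ)/def2-SVP in the gas phase. The treatment of the low modes comes next, and it gives a 30.8 kcal/mol barrier in free energy (low modes after Grimme, 1 atm) above the reactant at its lowest located minimum at ωB97M-V/def2-TZVP//B3LYP-D3(BJ)/def2-SVP in the gas phase. I change the standard state and find a 31.5 kcal/mol barrier in free energy (harmonic, 1 M) above the reactant at its lowest located minimum at ωB97M-V/def2-TZVP//B3LYP-D3(BJ)/def2-SVP in the gas phase. With both changes I find a 30.8 kcal/mol barrier in free energy (low modes after Grimme, 1 M) above the reactant at its lowest located minimum at ωB97M-V/def2-TZVP//B3LYP-D3(BJ)/def2-SVP in the gas phase.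

I keep the geometries and change the level. Keeping the structures of the saddle point and of the minima on both sides as B3LYP-D3(BJ)/def2-SVP gave them, the barrier in electronic energy above the reactant at its lowest located minimum in the gas phase is 22.8 kcal/mol at B3LYP-D3(BJ)/def2-SVP, 30.4 kcal/mol at M06-2X/6-311+G(d,p), 29.9 kcal/mol at M06-2X/6-31G(d) and 30.3 kcal/mol at ωB97M-V/def2-TZVP. I take each shift on its own. With B3LYP-D3(BJ)/def2-SVP as the reference, M06-2X/6-311+G(d,p)//B3LYP-D3(BJ)/def2-SVP gives a barrier, counted from the reactant at its lowest located minimum, that is 7.6 kcal/mol higher, in electronic energy in the gas phase. With B3LYP-D3(BJ)/def2-SVP as the reference, M06-2X/6-31G(d)//B3LYP-D3(BJ)/def2-SVP gives a barrier, counted from the reactant at its lowest located minimum, that is 7.1 kcal/mol higher, in electronic energy in the gas phase.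

Where does the step lead? I write down the ends.

The path ends at a -24.1 kcal/mol reaction energy in electronic energy between the minima at the two ends of the path at ωB97M-V/def2-TZVP//B3LYP-D3(BJ)/def2-SVP in the gas phase.

The geometry's own level gives a -24.7 kcal/mol reaction energy in electronic energy between the minima at the two ends of the path at B3LYP-D3(BJ)/def2-SVP in the gas phase.

The separate species give a -21.0 kcal/mol reaction energy in electronic energy between the reactant and the product, each at its lowest located minimum at ωB97M-V/def2-TZVP//B3LYP-D3(BJ)/def2-SVP in the gas phase.

The blind forecast of -16.0 kcal/mol for the reaction energy in electronic energy between the reactant and the product, each at its lowest located minimum at ωB97M-V/def2-TZVP//B3LYP-D3(BJ)/def2-SVP in the gas phase proved 5.0 kcal/mol too high.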